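`CCc1ccc([C:9]2=[CH:4][C:7](=[O:8])[C:6](=[O:5])[N:1]2C)cc1`

Look at two bonds, N1-C6 and C6-C7, in this reaction: `CCc1ccc([C:9]2=[CH:4][C:7](=[O:8])[C:6](=[O:5])[N:1]2C)cc1>>CCc1ccc(/[C:9]([CH:4]=[C:7]=[O:8])=[N:1]\C)cc1.[C-:6]#[O+:5]`. Both have to break, and C6 then leaves with O5 as a molecule of its own. The reactant holds a five-membered ring, and you can see on the right of the arrow that this ring has opened. What changes in the remaining skeleton? N1-C9 rises to a double bond, C4-C9 drops to a single bond and C7-C4 rises to a double bond, while in the departing molecule C6-O5 rises to a triple bond.

As drawn, from left to right, this step is a loss of carbon monoxide from a pyrrole-2,3-dione to an imidoylketene.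

Now ask how high the barrier is. Which energy do you quote, counted from where, and with which method? One saddle point can carry several numbers, all of them correct, so we fix a convention for this lecture. Here, barriers are counted from the reactant at its lowest located minimum; unless something else is named they are given in electronic energy, in the gas phase, at ωB97M-V/def2-TZVP//B3LYP-D3(BJ)/def2-SVP. On that count, the calculation gives a barrier of 43.6 kcal/mol in electronic energy above the reactant at its lowest located minimum at ωB97M-V/def2-TZVP//B3LYP-D3(BJ)/def2-SVP in the gas phase.

From where else can you count? The reactant is a single molecule with no partner, so separated molecules play no part on this side of the arrow. The path itself offers a second starting point, and there the step has a barrier of 43.7 kcal/mol in electronic energy above the minimum at the reactant end of the path at ωB97M-V/def2-TZVP//B3LYP-D3(BJ)/def2-SVP in the gas phase.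

Next, hold the geometries still and change the method. What do you get? Keeping the structures of the saddle point and of the minima on both sides as B3LYP-D3(BJ)/def2-SVP gave them, the barrier in electronic energy above the reactant at its lowest located minimum in the gas phase is 45.7 kcal/mol at B3LYP-D3(BJ)/def2-SVP, 43.7 kcal/mol at B3LYP/6-31G(d), 49.2 kcal/mol at PBE0-D3(BJ)/def2-TZVP, 46.8 kcal/mol at ωB97X-D/def2-TZVP and 43.6 kcal/mol at ωB97M-V/def2-TZVP.

How far does each method stand from the one that made the geometries? Take them one at a time. To begin with, set against B3LYP-D3(BJ)/def2-SVP, B3LYP/6-31G(d)//B3LYP-D3(BJ)/def2-SVP lowers the barrier, counted from the reactant at its lowest located minimum, by 2.0 kcal/mol, both in electronic energy in the gas phase. Moving on, set against B3LYP-D3(BJ)/def2-SVP, PBE0-D3(BJ)/def2-TZVP//B3LYP-D3(BJ)/def2-SVP raises the barrier, counted from the reactant at its lowest located minimum, by 3.5 kcal/mol, both in electronic energy in the gas phase. And for the third, set against B3LYP-D3(BJ)/def2-SVP, ωB97X-D/def2-TZVP//B3LYP-D3(BJ)/def2-SVP raises the barrier, counted from the reactant at its lowest located minimum, by 1.1 kcal/mol, both in electronic energy in the gas phase.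

Where does the step lead, then, once the ring has opened and the carbon monoxide has gone?

The path shows a reaction energy of 38.6 kcal/mol in electronic energy between the minima at the two ends of the path at B3LYP-D3(BJ)/def2-SVP in the gas phase.

The step has a reaction energy of 29.5 kcal/mol in electronic energy between the minima at the two ends of the path at ωB97M-V/def2-TZVP//B3LYP-D3(BJ)/def2-SVP in the gas phase.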